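What sits on the reacting atoms? In the acid `C[C:2](O)=[O:3]`, C2 carries a methyl group and a hydroxyl group and is double-bonded to O3. In the enol `C/[CH:9]=[CH:7]/O`, C7 carries the hydroxyl group and C9 carries the methyl group, and the two carbons share the double bond.

Which bonds have to change to reach `C[C:2]1(O)[O:3][CH:9](C)[CH:7]1O`? C2-C7 forms and O3-C9 forms. C7-C9 drops to a single bond, and C2-O3 drops to a single bond. The four reacting atoms close a ring of four atoms, and the product is one molecule.

What would one expect from the drawings alone? The forecaster reasoned that a carbonyl group adding to an alkene without light has a poor orbital match, so the barrier should be high. The forecaster judged that C9 would be the electron-rich carbon of the enol, and that C7 would be the accepting one. It reasoned that the required pairing of C7 with C2 and of C9 with O3 runs against that polar sense. The forecaster held that the hydroxyl and methyl groups on C2 would dampen its electrophilic character, which should add to the cost.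

Which of the new bonds did the forecaster put further along? The forecaster argued that making the carbon-carbon bond would place positive character on C9 and negative character on O3, which it thought tolerable. It reasoned that making the oxygen-carbon bond would put negative character on C7 beside a hydroxyl group, which it thought the poorer choice. The carbon-carbon bond was therefore expected to be short at the saddle point, and the oxygen-carbon bond was expected to remain long.

How long are the two forming bonds at the saddle point? The calculation gives lengths of 1.98 Å for C2-C7 and 2.00 Å for O3-C9 at the transition state. On the carbon-carbon distance: the forecast of 2.02 Å for C2-C7 came out 0.04 Å too long, which counts as a hit. On the oxygen-carbon distance: the forecast of 2.30 Å for O3-C9 came out 0.30 Å too long.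

How far has each bond come? A word on the measures: charges are IAO charges and bond orders are Wiberg bond orders in the IAO basis, at B3LYP-D3(BJ)/def2-SVP on the data set's geometries. On the two shares the calculation gives this much: C2-C7 stands at 45% of its change in bond order at the transition state, and O3-C9 stands at 33% of its change in bond order. For the two other bonds of the ring the calculation gives C7-C9 with a bond order of 1.23 and C2-O3 with a bond order of 1.19. On the comparison of the two new bonds: the blind forecast that C2-C7 would be further along than O3-C9 at the transition state has the numbers leaning in its favour: they put C2-C7 ahead, though not by enough on every measure for a firm call.

Which side does the saddle point look like? By the calculation, the two forming bonds have made 39% of their change in bond order on average at the transition state, and this is an early transition state.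

How is the charge spread over the four ring atoms? On the acid side the calculation gives a charge of 0.54 e on C2 at the transition state and a charge of -0.63 e on O3. On the enol side it gives a charge of -0.10 e on C7 and a charge of 0.09 e on C9.

How high is the barrier? On the convention: what follows is electronic energy at B3LYP-D3/TZVP in the gas phase wherever nothing else is named, with each barrier counted from the separate reactants, each as the data set optimised it on its own. The energies are the RGD1 data set's own, at B3LYP-D3/TZVP; the set assigned the saddle point to this reaction with a trained classifier and reports no path followed from it at a DFT level; bond orders and charges are ours, at B3LYP-D3(BJ)/def2-SVP on the data set's geometries. The calculation gives a barrier of 57.5 kcal/mol in electronic energy at B3LYP-D3/TZVP in the gas phase (above the separate reactants, each as the data set optimised it on its own). On that height: the blind forecast of 42.0 kcal/mol for the barrier in electronic energy at B3LYP-D3/TZVP in the gas phase (above the separate reactants, each as the data set optimised it on its own) came out 15.5 kcal/mol too low.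

How do the two sides compare? The calculation gives a reaction energy of 4.3 kcal/mol in electronic energy at B3LYP-D3/TZVP in the gas phase (between the molecules of the two sides, each as the data set optimised it on its own). For the way back from the four-membered ring it gives a reverse barrier of 53.2 kcal/mol in electronic energy at B3LYP-D3/TZVP in the gas phase (above the product as the data set optimised it on its own). A second calculation, at the more reliable ωB97M-V/def2-TZVP//B3LYP-D3(BJ)/def2-SVP and with each molecule at its lowest located minimum, gives this step a forward barrier of 64.5 kcal/mol.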